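The question: which bonds change in `C[c:1]1[n:5][n:9](-c2cccc(-c3ccco3)c2)[c:3](=O)[o:7]1>>C[C:1]#[N+:5][N-:9]c1cccc(-c2ccco2)c1.O=[C:3]=[O:7]`, and how high is the barrier of this step?

The step drawn here, read from left to right, is a loss of carbon dioxide from a 1,3,4-oxadiazol-2(3H)-one to a nitrile imine.

The two bonds that must break are C1-O7 and N9-C3. Between the labelled atoms, no new bond has to form: the remaining changes lie in bonds already present. C1-N5 rises to a triple bond, C3-O7 rises to a double bond, and N5-N9 is drawn as a single bond on both sides.

The reactant is a single molecule built on a five-membered ring, whose atoms run C1, N5, N9, C3, O7 and back to C1. C1 carries a methyl group and is drawn with a double bond to N5, which bears no substituent. N9 carries the aryl group, and C3 carries a carbonyl oxygen outside the ring. O7 bridges C3 and C1. The aryl group is a phenyl ring joined to N9 through one of its carbons, with a furan ring on the meta position, attached through the carbon next to the furan oxygen. Neither of these two outer rings holds a labelled atom.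

Breaking the two ring bonds opens the ring and gives two molecules. In carbon dioxide, C3 now bears two oxygens, O7 and the carbonyl oxygen. The other product is an open chain with a formal positive charge on N5 and a formal negative charge on N9, which keeps the aryl group, while C1 keeps the methyl group.

Gas phase, electronic energies, barriers from the reactant at its lowest located minimum; the geometries come from B3LYP-D3(BJ)/def2-SVP.

This step's barrier is 53.9 kcal/mol at B3LYP/def2-SVP and 54.1 kcal/mol at B3LYP-D3(BJ)/def2-SVP: it moves by +0.2 kcal/mol.

Among the 35 steps of its class computed alike the median move is +0.1 kcal/mol; between -0.1 kcal/mol and +0.2 kcal/mol lie eight of ten: this step lies at the upper edge of that span.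

A small median move, +0.1 kcal/mol: on a next step of this class computed alike allow for 0.2 kcal/mol around the barrier at B3LYP/def2-SVP with the median added: so near the sum came to the barrier at B3LYP-D3(BJ)/def2-SVP in eight of ten or more of these steps.

For this step the sum is 54.0 kcal/mol and the barrier at B3LYP-D3(BJ)/def2-SVP 54.1 kcal/mol: 0.1 kcal/mol apart, within the allowance.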